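Look at the reactant `C[C:9]([C:4](=[O:6])[OH:5])=[C:7](N)N` and ask what sits on each reacting atom. C9 carries a methyl group and is joined to two carbons. One is C4, the carbon of the carboxyl group, which holds the carbonyl oxygen O6 and the hydroxyl oxygen O5. The other is C7, which bears two amino groups and is drawn with a double bond to C9. Now look at the product `C[C:9](=[C:4]=[O:6])[C:7](N)(N)[OH:5]`. The hydroxyl group has moved. C7-O5 forms and C4-O5 breaks. C7-C9 drops to a single bond, and C4-C9 rises to a double bond. How do the reacting atoms meet? C4, C9, C7 and O5 make a ring of four atoms at the transition state.

What would you expect from the structures alone? The forecaster reasoned that the two amino groups push electron density through C9 toward the carboxyl group. It reasoned that the stretching of the old carbon-oxygen bond would therefore leave a positive centre waiting on C7. The forecaster expected this stretching to fill the opening part of the path, with the old bond largely gone before the oxygen came within reach of C7. The new bond should then close in a second stage, so the forecaster pictured a path in two stages across one transition state. The forecaster thought that the product should lie above the reactant and that the transition state would therefore be late. For the barrier, the forecaster weighed the cost of the four-membered ring against the help it expected from the positive centre on C7.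

Now walk the path from the reactant end. You need two conventions. For the energies, the level is B3LYP-D3(BJ)/def2-SVP in the gas phase and the energies are given in electronic energy, unless something else is named; a barrier is counted from the minimum at the reactant end of the path. For the bonding, the bond orders are of Wiberg's kind, in the IAO basis.

Where does the oxygen stand at a point near the start of the stretch? Look at both of its carbon partners: 25% into the stretch of the path in which the bonds change, the electronic energy at B3LYP-D3(BJ)/def2-SVP in the gas phase stands at 41.6 kcal/mol above the minimum at the reactant end of the path; C7-O5 is 2.21 Å long (bond order 0.09), C4-O5 is 1.49 Å long (0.81).

Where is the top? The calculation finds that the transition state lies at 60% of the stretch of the path in which the bonds change. For its height the calculation gives a barrier of 53.2 kcal/mol in electronic energy above the minimum at the reactant end of the path at B3LYP-D3(BJ)/def2-SVP in the gas phase. On the same geometries a second level gives a barrier of 51.9 kcal/mol in electronic energy above the minimum at the reactant end of the path at ωB97M-V/def2-TZVP//B3LYP-D3(BJ)/def2-SVP in the gas phase. On the height, then: the blind forecast of 35.0 kcal/mol for the barrier in electronic energy above the minimum at the reactant end of the path at B3LYP-D3(BJ)/def2-SVP in the gas phase came out 18.2 kcal/mol too low. On the position: the blind forecast that the transition state would be late does not hold: judged by how far the bond changes have come, the transition state is central.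

Beyond the top, keep your eye on the same two bonds to O5. The calculation finds that 76% into the stretch of the path in which the bonds change, the electronic energy at B3LYP-D3(BJ)/def2-SVP in the gas phase stands at 49.7 kcal/mol above the minimum at the reactant end of the path; C7-O5 is 1.63 Å long (bond order 0.67), C4-O5 is 1.99 Å long (0.24).

Do the two bonds change one after the other? You have a marker for each. For the old bond, C4-O5 reaches half of its change at 54% of the stretch of the path in which the bonds change. For the new bond, C7-O5 reaches half of its change at 59% of that stretch. On the sequence: the blind forecast that C4-O5 would change before C7-O5 along the path stays open: the calculation does not settle it. And on the number of stages along the way: the forecast that the path would run in two stages does not hold: the path has a single stage.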